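The bonds at stake stand in `COC(=O)[C:7]1=[C:3](c2ncco2)[N:4](C)[C:10](=[O:1])[C:6]1=[O:9]>>COC(=O)[C:7](/[C:3](c1ncco1)=[N:4]/C)=[C:6]=[O:9].[C-:10]#[O+:1]`: N4-C10 breaks and C10-C6 breaks. Atom C10 leaves with O1 as carbon monoxide. The ring of the reactant has five atoms, and the product has lost it. What has to be known about the rest of the skeleton? N4-C3 rises to a double bond, C7-C3 drops to a single bond, and C6-C7 rises to a double bond, which leaves C6 bound to C7 and O9 in the ketene unit, while the departing C10-O1 rises to a triple bond. The oxazole ring on C3 and the ester group on C7 are carried along as drawn. As drawn, from left to right, this step is a loss of carbon monoxide from a pyrrole-2,3-dione to an imidoylketene.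

A sceptic asks next what "the barrier" of this saddle point is meant to be. Which kind of energy is quoted? Counted from where, at which level, in which medium? How far does the number move when any one of these changes?

Terms come before numbers: what follows is electronic energy at ωB97M-V/def2-TZVP on geometries from B3LYP-D3(BJ)/def2-SVP in the gas phase wherever nothing else is named, with each barrier counted from the reactant at its lowest located minimum. The calculation gives a barrier in electronic energy above the reactant at its lowest located minimum at ωB97M-V/def2-TZVP//B3LYP-D3(BJ)/def2-SVP in the gas phase that comes to 40.9 kcal/mol.

Vibrations are the next thing to ask about: what does the zero point do to that number? With it, the calculation arrives at a barrier in electronic energy with zero-point energy above the reactant at its lowest located minimum at ωB97M-V/def2-TZVP//B3LYP-D3(BJ)/def2-SVP in the gas phase that comes to 37.6 kcal/mol. And the thermal terms? The saddle point then has a barrier in enthalpy above the reactant at its lowest located minimum at ωB97M-V/def2-TZVP//B3LYP-D3(BJ)/def2-SVP in the gas phase that comes to 38.2 kcal/mol. The free energy is the next question, and here the answer is a barrier in free energy (harmonic, 1 atm) above the reactant at its lowest located minimum at ωB97M-V/def2-TZVP//B3LYP-D3(BJ)/def2-SVP in the gas phase that comes to 36.7 kcal/mol. Does the treatment of low modes change the answer? The computed value with them is a barrier in free energy (low modes after Grimme, 1 atm) above the reactant at its lowest located minimum at ωB97M-V/def2-TZVP//B3LYP-D3(BJ)/def2-SVP in the gas phase that comes to 36.9 kcal/mol.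

For a dissolved species, the standard state of a free energy is the reference concentration at which that species is taken to be present. What does that reference do to this saddle point? The other reference gives a barrier in free energy (harmonic, 1 M) above the reactant at its lowest located minimum at ωB97M-V/def2-TZVP//B3LYP-D3(BJ)/def2-SVP in the gas phase that comes to 36.7 kcal/mol and a barrier in free energy (low modes after Grimme, 1 M) above the reactant at its lowest located minimum at ωB97M-V/def2-TZVP//B3LYP-D3(BJ)/def2-SVP in the gas phase that comes to 36.9 kcal/mol.

The functional and basis set are open to the same question, with the geometries held fixed. The barrier in electronic energy above the reactant at its lowest located minimum in the gas phase, always with the saddle point and the minima on both sides as optimised at B3LYP-D3(BJ)/def2-SVP, comes to 44.2 kcal/mol at B3LYP-D3(BJ)/def2-SVP, 42.4 kcal/mol at B3LYP/6-31G(d), 40.1 kcal/mol at M06-2X/6-311+G(d,p) and 40.9 kcal/mol at ωB97M-V/def2-TZVP. Each shift has to be stated against the level that made the geometry. Taken one at a time, set against B3LYP-D3(BJ)/def2-SVP, B3LYP/6-31G(d)//B3LYP-D3(BJ)/def2-SVP lowers the barrier, counted from the reactant at its lowest located minimum, by 1.8 kcal/mol, both in electronic energy in the gas phase. The second comparison runs the same way: set against B3LYP-D3(BJ)/def2-SVP, M06-2X/6-311+G(d,p)//B3LYP-D3(BJ)/def2-SVP lowers the barrier, counted from the reactant at its lowest located minimum, by 4.1 kcal/mol, both in electronic energy in the gas phase.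

One question remains on the barrier: what does a continuum around the molecule do? For the polar nitrile medium, going from the gas phase to a conductor-like polarizable continuum model of acetonitrile at B3LYP-D3(BJ)/def2-SVP, in electronic energy, raises the barrier, counted from the reactant at its lowest located minimum, by 4.9 kcal/mol. The second model of that medium answers in its own terms: going from the gas phase to the SMD (solvation model based on density) continuum model of acetonitrile at B3LYP-D3(BJ)/def2-SVP, in electronic energy, raises the barrier, counted from the reactant at its lowest located minimum, by 6.3 kcal/mol. Then the aromatic hydrocarbon medium: going from the gas phase to a conductor-like polarizable continuum model of toluene at B3LYP-D3(BJ)/def2-SVP, in electronic energy, raises the barrier, counted from the reactant at its lowest located minimum, by 2.7 kcal/mol. Its second model closes the set: going from the gas phase to the SMD (solvation model based on density) continuum model of toluene at B3LYP-D3(BJ)/def2-SVP, in electronic energy, raises the barrier, counted from the reactant at its lowest located minimum, by 4.2 kcal/mol.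

Where does the step lead? The step has a 35.1 kcal/mol reaction energy in electronic energy between the minima at the two ends of the path at B3LYP-D3(BJ)/def2-SVP in the gas phase. It also has a 25.0 kcal/mol reaction energy in electronic energy between the minima at the two ends of the path at ωB97M-V/def2-TZVP//B3LYP-D3(BJ)/def2-SVP in the gas phase.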